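The groups at the reacting atoms can be read from the drawing, `C[S@@H+:4][SiH2-:8]>>C[S:4][SiH3:8]`. The step drawn here, read from left to right, is a shift of a hydrogen from sulfur to silicon in the Lewis adduct of a silylene with a single thiol molecule, the second half of the insertion into the S-H bond, computed in the gas phase. The reactant is one molecule with formal charges of opposite sign on two bonded atoms. S4 carries the positive charge and three substituents: a methyl group, H4 and Si8. It is drawn as a stereocentre. Si8 carries the negative charge and, besides S4, two hydrogens. The product is a neutral molecule with no formal charges. There S4 has two substituents, the methyl group and Si8, and its stereocentre is gone. Si8 in the product bears three hydrogens, the former H4 among them, and S4 as its fourth substituent. One bond forms, Si8-H4, and one breaks, S4-H4. As its zero a barrier has the reactant at its lowest located minimum; the geometries are those optimised in the gas phase, and a solvent model enters by single-point energies on them; one level serves throughout, B3LYP-D3(BJ)/def2-SVP, and the energies are electronic. For this step a barrier of 15.1 kcal/mol in the gas phase stands beside one of 20.2 kcal/mol in a conductor-like polarizable continuum model of acetonitrile; the shift with the change of medium is +5.1 kcal/mol. Taking the 141 counted steps of the class together, the shift of the barrier has +3.7 kcal/mol as its median and +2.8 kcal/mol to +4.6 kcal/mol as the span of eight in ten; this step is one of the counted; it lies above that span. Should a further step of the class come up, add 3.7 kcal/mol to the value in the gas phase, and the result estimates that step's barrier in the conductor-like model of acetonitrile; that estimate has a margin of 0.9 kcal/mol (so far does the span reach from its median); the margin tells how well the one medium's barrier can stand in for the other's, nothing on the continuum model's accuracy. Taking this step as the case, 15.1 kcal/mol plus 3.7 kcal/mol is 18.8 kcal/mol; the calculation in the conductor-like model of acetonitrile gives 20.2 kcal/mol, a distance of 1.4 kcal/mol, outside the margin; had nothing been added, 5.1 kcal/mol would lie between the two.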